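`CC(=O)c1ccc([C:3](=[O:5])[CH:4]=[C:1]=[O:8])cc1.[CH2:10]=[O:7]>>CC(=O)c1ccc([C:3]2=[CH:4][C:1](=[O:8])[O:7][CH2:10][O:5]2)cc1`

`CC(=O)c1ccc([C:3](=[O:5])[CH:4]=[C:1]=[O:8])cc1.C[CH:10]=[O:7]>>CC(=O)c1ccc([C:3]2=[CH:4][C:1](=[O:8])[O:7][C@@H:10](C)[O:5]2)cc1`

Taken from left to right as drawn, each of the two reactions is a [4+2] cycloaddition of an alpha-oxoketene with a carbonyl compound to a 1,3-dioxin-4-one.

The same alpha-oxoketene stands on the left-hand side of the hydrogen member and of the methyl member. It is a benzene ring with an acetyl group at one position and, para to it, a chain that begins at C3. C3 carries O5 as a ketone oxygen and is joined to C4, and C4 is joined to C1, which carries O8. Beside this molecule stands the carbonyl compound, with C10 double-bonded to O7: formaldehyde in the hydrogen member, acetaldehyde in the methyl member.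

The right-hand side of each member holds one molecule, a ring of six atoms: C3, C4, C1, O7, C10 and O5. Two bonds form, O5-C10 and C1-O7. O5-C3 drops to a single bond, C4-C1 drops to a single bond and C10-O7 drops to a single bond, while C3-C4 rises to a double bond.

The one group that is changed sits on C10: a hydrogen atom in the hydrogen member, a methyl group in the methyl member. On the left-hand side, that group is attached to the carbonyl carbon C10. On the right-hand side, it is attached to the same atom, now the ring carbon between O5 and O7. On both sides, then, it stands directly on an atom whose bonds change.

What is compared throughout is the electronic reaction energy in the gas phase; lower means more negative or less positive, and a lower member is named only where the two differ by more than 1.0 kcal/mol; right-hand side less left-hand side, taken between the separate, relaxed molecules of the two sides: that is either member's reaction energy; structures are not part of the comparison: reactants and products are those optimised at B3LYP-D3(BJ)/def2-SVP for both levels.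

The hydrogen member has a reaction energy of -37.8 kcal/mol at M06-2X/def2-TZVP, the methyl member one of -35.1 kcal/mol; the two differ by 2.7 kcal/mol, with the hydrogen member the lower.

At ωB97M-V/def2-TZVP, -34.9 kcal/mol is computed as the reaction energy of the hydrogen member, -32.8 kcal/mol as that of the methyl member: the hydrogen member is lower in reaction energy by 2.1 kcal/mol.

The methyl member's reaction energy less the hydrogen member's equals the energy of an exchange on paper, in which the methyl member's reaction runs forwards and the hydrogen member's backwards.

Between M06-2X/def2-TZVP and ωB97M-V/def2-TZVP the shifts in reaction energy are +2.9 kcal/mol for the hydrogen member, +2.3 kcal/mol for the methyl member: the difference goes from +2.7 kcal/mol to +2.1 kcal/mol, a change of 0.6 kcal/mol.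

The count for this class covers 828 pairs built from 470 reactions: a reaction energy shifts by 1.9 kcal/mol in the median, a difference by 0.3 kcal/mol (sizes only); eight in ten differences change by 0.5 kcal/mol at most; a lower member can be named at M06-2X/def2-TZVP in 571 pairs: at ωB97M-V/def2-TZVP the same member is lower in 531, the other in none, and the call is too close in 40; the pairs counted for the class include this pair.

In the case of one more pair from this class, the difference at M06-2X/def2-TZVP serves as the estimate at ωB97M-V/def2-TZVP, to within 0.5 kcal/mol eight times out of ten; the lower member stays the lower in 531 of 571 pairs that can be ranked; single reaction energies are shifted at least twice as much, 1.9 kcal/mol against 0.3 kcal/mol in the median; the 0.5 kcal/mol reflects how the differences scatter, not how accurate either level is.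

For this pair the rule is off by 0.6 kcal/mol, a miss outside the 0.5 kcal/mol that covers eight pairs in ten; and the hydrogen member keeps the lower reaction energy from M06-2X/def2-TZVP to ωB97M-V/def2-TZVP.

How often such an estimate holds was counted on some computed cases of the class; for further cases it may hold less often.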